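The question is how high the barrier of the step `C[C:8](C)=[C:2](N)[NH:7][CH:3](C)C>>C[CH:8](C)/[C:2](N)=[NH+:7]\[C-:3](C)C` lies and what its transition state looks like.

The forecaster saw the two structures, the bonds that change, the level, the medium and what was asked, and it saw no number of the calculation. On the left, C8 carries two methyl groups and a double bond to C2, while C2 carries an amino group and N7. N7 has one hydrogen and is bonded to C3, the tertiary carbon of an isopropyl group, and C3 bears H3. On the right, the former H3 is bonded to C8, N7 has a positive formal charge and a double bond to C2, and C3 has a negative formal charge. So C8-H3 forms, C3-H3 breaks and C2-C8 drops to a single bond, and a neutral molecule becomes one with two opposite formal charges.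

The forecaster mistakenly reasoned that H3 would move as a hydride from C3 to C8, though in the step as drawn it formally moves as a proton. The forecaster argued that C8 should be nucleophilic and, following that mistake, that it should take the hydrogen with its electron pair, though a nucleophile supplies the pair itself. It thought that C3 would be left as a carbanion, with only the positive nitrogen beside it for stabilisation. The forecaster judged that such a charge-separated species should lie far above the neutral reactant, so the step should be strongly endothermic. It reasoned that the barrier would have to be at least as high as the reaction energy. Extra cost was expected from the cyclic path and from breaking a strong tertiary carbon-hydrogen bond with no carbonyl or aryl group to activate it. The forecaster thought the amino group and the methyl groups would lower the cost slightly, but it still judged the isopropyl carbanion a poor acceptor of negative charge. The forecaster inferred that a product so high in energy should closely resemble the transition state, which should therefore be late. It expected C3-H3 to be strongly stretched and C8-H3 to be nearly formed.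

Now the energies. What follows is electronic energy at ωB97M-V/def2-TZVP on geometries from B3LYP-D3(BJ)/def2-SVP in the gas phase wherever nothing else is named, with each barrier counted from the minimum at the reactant end of the path. The calculation finds that the path has a single stage. The step as a whole comes with a 42.8 kcal/mol reaction energy in electronic energy between the minima at the two ends of the path at ωB97M-V/def2-TZVP//B3LYP-D3(BJ)/def2-SVP in the gas phase. The climb comes out as a barrier of 57.2 kcal/mol in electronic energy above the minimum at the reactant end of the path at ωB97M-V/def2-TZVP//B3LYP-D3(BJ)/def2-SVP in the gas phase. The blind forecast of 62.0 kcal/mol for the barrier in electronic energy above the minimum at the reactant end of the path at ωB97M-V/def2-TZVP//B3LYP-D3(BJ)/def2-SVP in the gas phase came out 4.8 kcal/mol too high.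

Next, the motion of the hydrogen. Along the path C3-H3 and C8-H3 change together. Take the bond that breaks. The optimised structures have C3-H3 measuring 1.10 Å at the reactant end of the path and then C3-H3 measuring 1.61 Å at the transition state. The forecast of 1.48 Å for C3-H3 came out 0.13 Å too short. The other side of the hydrogen is C8. Here the calculation pairs C8-H3 measuring 1.10 Å at the product end of the path with C8-H3 measuring 1.34 Å at the transition state. The forecast of 1.32 Å for C8-H3 came out 0.02 Å too short, which counts as a hit.

Charges and bond orders come next. The bond orders are of Wiberg's kind, in the IAO basis and the charges are IAO charges, at B3LYP-D3(BJ)/def2-SVP. The carbon that gives up the hydrogen goes from 0.03 e on C3 at the reactant end of the path to -0.14 e on C3 at the transition state. The receiving carbon goes from -0.10 e on C8 at the reactant end of the path to -0.17 e on C8 at the transition state. The migrating hydrogen itself goes from 0.12 e on H3 at the reactant end of the path to 0.14 e on H3 at the transition state. Around H3 the computed structure shows a bond order of 0.54 for C8-H3 and a bond order of 0.36 for C3-H3. Two of the heavy-atom bonds carry a bond order of 1.01 for C3-N7 and a bond order of 1.14 for C2-C8.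

How far have the two bonds to hydrogen come? C8-H3 has made 58% of its change in bond order, and C3-H3 has made 61% of its change in bond order. The two forming and breaking bonds have made 59% of their change in bond order on average. The blind forecast that the transition state would be late does not hold: the transition state is central.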